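Notes to self on the shift of a hydrogen from carbon to nitrogen in `N#C[C@@H:5]([NH2:1])CCO`. Start with what sits where. C5 carries four things: the cyano group, the hydroxyethyl chain, the hydrogen H5 and the amino nitrogen N1. N1 is bonded directly to C5, so the hydrogen moves between two atoms that are already neighbours. The labelled reaction is `N#C[C@H:5](CCO)[NH2:1]>>N#C[C-:5](CCO)[NH3+:1]`. Two bonds change. C5-H5 breaks. N1-H5 forms. In the product `N#C[C-:5]([NH3+:1])CCO` the carbon C5 is drawn with a negative formal charge and N1 with a positive one, right next to each other. The reacting atoms N1, C5 and H5 close a ring of three atoms at the transition state.

What would one guess from the drawing alone? The forecaster reasoned that H5 would have to bridge C5 and N1 at an angle away from linear, so the barrier should be high. It thought that the cyano group would help by spreading the negative charge that develops on C5. The forecaster expected the hydroxyethyl chain to be a spectator. The forecaster argued that a product with separated charges should lie above the reactant, so the transition state should come late. It pictured the hydrogen sliding across the edge of the ring, so that both bonds would change together. The forecaster therefore expected a single stage through one transition state.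

Conventions, so I do not mix them up later: energies are given in electronic energy at B3LYP-D3(BJ)/def2-SVP in the gas phase, unless something else is named, and a barrier is counted from the minimum at the reactant end of the path. Also, bond orders are Wiberg bond orders in the IAO basis.

Now walk along the path from the reactant end. Keep an eye on H5 and its two distances, to C5 and to N1. On the way up, the calculation gives this picture of the three-atom ring: 32% into the stretch of the path in which the bonds change, the electronic energy at B3LYP-D3(BJ)/def2-SVP in the gas phase stands at 63.5 kcal/mol above the minimum at the reactant end of the path; N1-H5 is 1.34 Å long (bond order 0.22), C5-H5 is 1.23 Å long (0.64).

Where does the top come? According to the calculation, the transition state lies at 60% of the stretch of the path in which the bonds change. On the position: the blind forecast that the transition state would be late holds: judged by how far the bond changes have come, the transition state is late.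

How high is that top? The calculation gives a 74.1 kcal/mol barrier in electronic energy above the minimum at the reactant end of the path at B3LYP-D3(BJ)/def2-SVP in the gas phase. A second energy on the same geometry gives a 76.1 kcal/mol barrier in electronic energy above the minimum at the reactant end of the path at ωB97M-V/def2-TZVP//B3LYP-D3(BJ)/def2-SVP in the gas phase. On the height: the blind forecast of 52.0 kcal/mol for the barrier in electronic energy above the minimum at the reactant end of the path at B3LYP-D3(BJ)/def2-SVP in the gas phase came out 22.1 kcal/mol too low.

Next look at the product side of the top, again at where H5 stands between its two partners. There the calculation finds that 75% into the stretch of the path in which the bonds change, the electronic energy at B3LYP-D3(BJ)/def2-SVP in the gas phase stands at 71.9 kcal/mol above the minimum at the reactant end of the path; N1-H5 is 1.08 Å long (bond order 0.69), C5-H5 is 1.54 Å long (0.16).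

What about the sequence of the two bond changes? The calculation places the midpoints as follows: C5-H5 is half changed at 48% of the stretch of the path in which the bonds change, and N1-H5 is half changed at 52% of that stretch. On the sequence: the blind forecast that the two bonds would change together along the path is left without a verdict here.

Last question for these notes, the shape of the path as a whole: the forecast that the path would run in one stage holds: the path has a single stage.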